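`CC[N+:2](=[CH2:4])[O-:7].C[C:9]#[C:6]C=O`

The bonds to make are C4-C6 and O7-C9, and I read them off `CC[N+:2](=[CH2:4])[O-:7].C[C:9]#[C:6]C=O>>CC[N:2]1[CH2:4][C:6](C=O)=[C:9](C)[O:7]1`. Nothing breaks as drawn. C4-N2 drops to a single bond. C6-C9 goes from triple to double. N2 carries a formal plus charge and O7 a formal minus charge on the left, and both are neutral on the right. C6 bears the formyl group, C9 the methyl group and N2 the ethyl group. Walking round from N2, I pass C4, C6, C9 and O7 and come back to N2, so the product holds a ring of five atoms. At the transition state the reacting atoms form a ring of five atoms as well.

As drawn, from left to right, this step is a 1,3-dipolar cycloaddition of a nitrone to an alkyne.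

Now I ask what I mean by the barrier of this one saddle point. How high is it? From where do I count it? What happens to the number when I swap the kind of energy? What happens when I swap the level on the same geometries? I stay with one saddle point throughout.

I need a convention before I write any energy: unless the sentence names something else, read every energy as electronic energy at ωB97M-V/def2-TZVP on geometries from B3LYP-D3(BJ)/def2-SVP in the gas phase and every barrier as measured from the separated molecules. The calculation gives this saddle point a barrier of 7.5 kcal/mol above the separated molecules, in electronic energy at ωB97M-V/def2-TZVP//B3LYP-D3(BJ)/def2-SVP in the gas phase.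

Now I add zero-point energy. Here I have a barrier of 9.1 kcal/mol above the separated molecules, in electronic energy with zero-point energy at ωB97M-V/def2-TZVP//B3LYP-D3(BJ)/def2-SVP in the gas phase.

Enthalpy is my next kind of energy. I write down a barrier of 8.3 kcal/mol above the separated molecules, in enthalpy at ωB97M-V/def2-TZVP//B3LYP-D3(BJ)/def2-SVP in the gas phase.

Free energy comes next, with every vibration harmonic. I note a barrier of 22.6 kcal/mol above the separated molecules, in free energy (harmonic, 1 atm) at ωB97M-V/def2-TZVP//B3LYP-D3(BJ)/def2-SVP in the gas phase.

Then I turn to the soft vibrations. The treatment of low modes after Grimme gives each vibration an entropy between that of a harmonic oscillator and that of a free rotor, closer to the rotor the softer the vibration, while zero-point energy and enthalpy stay harmonic. With that treatment I get a barrier of 22.4 kcal/mol above the separated molecules, in free energy (low modes after Grimme, 1 atm) at ωB97M-V/def2-TZVP//B3LYP-D3(BJ)/def2-SVP in the gas phase.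

The standard state is the last thing I change. I go back to the harmonic vibrations and write a barrier of 20.7 kcal/mol above the separated molecules, in free energy (harmonic, 1 M) at ωB97M-V/def2-TZVP//B3LYP-D3(BJ)/def2-SVP in the gas phase. With the soft vibrations treated again, I reach a barrier of 20.5 kcal/mol above the separated molecules, in free energy (low modes after Grimme, 1 M) at ωB97M-V/def2-TZVP//B3LYP-D3(BJ)/def2-SVP in the gas phase.

Now I hold the geometries still and change only the level. With the saddle point and the minima on both sides kept as optimised at B3LYP-D3(BJ)/def2-SVP, the barrier in electronic energy above the separated molecules in the gas phase comes to 2.6 kcal/mol at B3LYP-D3(BJ)/def2-SVP, 3.8 kcal/mol at M06-2X/6-31G(d), 5.2 kcal/mol at PBE0-D3(BJ)/def2-TZVP, 9.6 kcal/mol at ωB97X-D/def2-TZVP and 7.5 kcal/mol at ωB97M-V/def2-TZVP.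

I take each level in turn against the level of the geometry. For my first comparison, in electronic energy in the gas phase, the change from B3LYP-D3(BJ)/def2-SVP to M06-2X/6-31G(d)//B3LYP-D3(BJ)/def2-SVP raises the barrier, counted from the separated molecules, by 1.2 kcal/mol. For my second, in electronic energy in the gas phase, the change from B3LYP-D3(BJ)/def2-SVP to PBE0-D3(BJ)/def2-TZVP//B3LYP-D3(BJ)/def2-SVP raises the barrier, counted from the separated molecules, by 2.6 kcal/mol. For my third, in electronic energy in the gas phase, the change from B3LYP-D3(BJ)/def2-SVP to ωB97X-D/def2-TZVP//B3LYP-D3(BJ)/def2-SVP raises the barrier, counted from the separated molecules, by 7.0 kcal/mol.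

Where does the step lead? I look at the two ends of the path. The step has a -47.5 kcal/mol reaction energy between the minima at the two ends of the path, in electronic energy at B3LYP-D3(BJ)/def2-SVP in the gas phase. It also has a -51.1 kcal/mol reaction energy between the minima at the two ends of the path, in electronic energy at ωB97M-V/def2-TZVP//B3LYP-D3(BJ)/def2-SVP in the gas phase.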